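Which bonds change in this step, and how high is its barrier? The reaction as drawn is `O=[C:5]1[CH2:2]/[C:6](=C\OC(F)(F)F)[O:7]1>>O=[C:5]=[O:7].FC(F)(F)OC=[C:6]=[CH2:2]`, and on the left a carbonyl oxygen sits on C5, while C6 carries an exocyclic double bond to a carbon that bears one hydrogen and an oxygen with a trifluoromethyl group. As drawn, from left to right, this step is a loss of carbon dioxide from a 4-alkylidene beta-lactone to an allene. The reactant `O=[C:5]1[CH2:2]/[C:6](=C\OC(F)(F)F)[O:7]1` has a four-membered ring of C5, C2, C6 and O7, a lactone in which O7 is the ring oxygen joining the carbonyl carbon C5 to the alkene carbon C6. C2 is a methylene group between C5 and C6. Two bonds break: C2-C5, between the methylene carbon and the carbonyl carbon, and O7-C6, between the ring oxygen and the alkene carbon. The ring opens at both places and the step gives two molecules. One is carbon dioxide `O=[C:5]=[O:7]`, in which C5 bears two oxygens and C5-O7 rises to a double bond. The other is the allene `[CH2:2]=[C:6]=COC(F)(F)F`, in which C2-C6 rises to a double bond, C6 now bears two double bonds, and C2 is a methylene end. The two barriers told here count from the reactant at its lowest located minimum; in this class one molecule passes through the saddle point; all at B3LYP-D3(BJ)/def2-SVP in the gas phase, the geometries and harmonic frequencies too. The energy that vibrations keep at absolute zero, the zero-point energy, differs between starting point and saddle point: that difference is added to the electronic barrier. In electronic energy the barrier is 52.3 kcal/mol, with zero-point energy 49.3 kcal/mol: this step's correction comes to -3.0 kcal/mol. Over 60 counted steps of the class: a median correction of -3.0 kcal/mol, -3.3 kcal/mol to -2.7 kcal/mol for four in five; this step's correction lies inside that range. The rule to carry over: electronic barrier less 3.0 kcal/mol gives the barrier with zero-point energy, within 0.3 kcal/mol for at least four in five counted steps. Checked on this step itself: 49.3 kcal/mol from the rule, 49.3 kcal/mol from the calculation, a distance of 0.0 kcal/mol, inside the margin.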